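`[Pd+:1](<-[OH:5][B-:6]1(OCCO1)[c:3]1ccc(F)cc1)([c:2]1c(C=O)nc2c(CCCN2C(Nc2ccc(C#N)cn2)=O)c1)<-[P:4](C(C)(C)C)(C(C)(C)C)C(C)(C)C`

Next to the metal I find three groups. Pd1 holds a phosphorus donor, P4. It holds a pyridine ring through its carbon C2. It also takes the electrons of a hydroxyl oxygen, O5. Beside C2 the ring carries a formyl group on the neighbouring carbon. That carbon is also next to the ring nitrogen. The pyridine is fused to a six-membered ring, and the nitrogen of that ring holds a urea leading to a cyanopyridine. O5 sits on boron, B6. B6 also holds a five-membered ring with two oxygens and a para-fluorophenyl group through C3. I count four neighbours on B6 and a minus charge there, with a plus charge on Pd1. The step reads `[Pd+:1](<-[OH:5][B-:6]1(OCCO1)[c:3]1ccc(F)cc1)([c:2]1c(C=O)nc2c(CCCN2C(Nc2ccc(C#N)cn2)=O)c1)<-[P:4](C(C)(C)C)(C(C)(C)C)C(C)(C)C>>[Pd:1](<-[OH:5][B:6]1OCCO1)([c:2]1c(nc2N(C(=O)Nc3ccc(C#N)cn3)CCCc2c1)C=O)(<-[P:4](C(C)(C)C)(C(C)(C)C)C(C)(C)C)[c:3]1ccc(F)cc1`. The step is an aryl transfer from boron to palladium (a transmetalation). In the end drawing both charges are gone, B6 has three oxygens, and Pd1 has four neighbours. The fluorophenyl ring is the traveller: C3 leaves B6 for Pd1. The neural network potential OrbMol v2 supplied energies and structures. P4 belongs to tri-tert-butylphosphine. This is a single step of the cycle, from a complex treated as formed. The drawing leaves questions open. How far has C3 moved at the top? Which atoms face each other around the metal? What happens to the shape at boron? Does the pyridine carbon on the metal stay put? What does the climb cost, and where does the finish land? I begin with the start. At the start C3 is bound to B6 and already reaches the fourth site on Pd1. Around Pd1, C3 faces P4 and O5 faces C2 at the top. I follow the travelling carbon first. At the top Pd1-C3 is 2.15 Å; it is 2.39 Å at the outset and 2.03 Å at the finish. C3-B6 is 1.64 Å at the outset and 1.98 Å at the top. The potential imitates ωB97M-V/def2-TZVPD. I turn to the atoms around boron. The total of the angles between the oxygens at B6 goes from 325° at the outset to 341° at the top and to 360° at the finish. B6-O5 moves from 1.54 Å through 1.45 Å at the top to 1.38 Å. I check the pyridine carbon on the metal. Pd1-C2 stands at 1.97 Å at the top, against 1.96 Å at the outset and 1.97 Å at the finish. The angle C2-Pd1-O5 passes from 166° at the outset to 163° at the top and to 163° at the finish. Now I turn to the energies. Values are gas-phase electronic energy, counted from the starting form, where nothing else is named. The step asks for a climb of 9.5 kcal/mol in electronic energy to the saddle point and carries 8.2 kcal/mol as the free energy of activation at 298 K (Grimme's treatment of low modes). One starting conformer stands behind the barrier. I look at where it lands. The end lies 3.7 kcal/mol below the start in electronic energy, and in free energy at 298 K the end lies at -5.4 kcal/mol against the start. I also note a return barrier of 13.2 kcal/mol in electronic energy.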